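`C1CC1[C@@H:6]1[CH:3]=[CH:2][CH2:9]1`

Which of the bonds C6-C9, C6-C3, C3-C2 and C2-C9 have to be made, and which have to be broken, in `C1CC1[C@@H:6]1[CH:3]=[CH:2][CH2:9]1>>C1CC1/[CH:6]=[CH:3]/[CH:2]=[CH2:9]`? The step drawn here, read from left to right, is an electrocyclic ring opening of a cyclobutene.

What does the reactant hold? Its four-membered ring runs from C6 to C3, on to C2, on to C9 and back to C6. C3 and C2 share the one double bond of that ring, and each of the two bears one hydrogen. C9 is a methylene carbon, bonded to C2 and C6 and bearing two hydrogens. C6 is a stereocentre: it bears one hydrogen and a cyclopropyl group, and its other two bonds run to C3 and C9.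

Which bond is lost? C6-C9 breaks. That is the one bond of the step that breaks, and it opens the four-membered ring between the stereocentre and the methylene carbon. The four reacting carbons remain joined as a chain, with C3 and C2 in its middle.

What becomes of the remaining three bonds? C6-C3 rises to a double bond. C2-C9 rises to a double bond. C3-C2 drops to a single bond. The step joins no two atoms that were apart in the reactant.

What is new in the product? `[CH2:9]=[CH:2]/[CH:3]=[CH:6]/C1CC1` is an open-chain diene. C6 now bears the cyclopropyl group and one hydrogen as a doubly bonded carbon, drawn with that group trans to C2, and C9 is a terminal methylene.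

Electronic energies in the gas phase, barriers from the reactant at its lowest located minimum; both levels on geometries from B3LYP-D3(BJ)/def2-SVP. This step's barrier is 31.0 kcal/mol at B3LYP/def2-SVP and 30.9 kcal/mol at B3LYP-D3(BJ)/def2-SVP: it moves by -0.1 kcal/mol. That move has a median of -0.7 kcal/mol in its class (208 steps computed alike) and runs from -1.0 kcal/mol to +0.1 kcal/mol in eight of ten: this step lies inside that span. For a next step of this class computed alike: add the class's median to the barrier at B3LYP/def2-SVP and allow for 0.8 kcal/mol: so near the sum came to the barrier at B3LYP-D3(BJ)/def2-SVP in eight of ten or more of these steps. For this step too the sum came within the allowance: 30.3 kcal/mol, 0.6 kcal/mol from its barrier at B3LYP-D3(BJ)/def2-SVP.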